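Start with what stands at the reacting atoms in this step, as drawn: `O=[CH:1][C@H:8](CO)[C:6]#[CH:5]>>O=[CH:1][CH:5]=[C:6]=[CH:8]CO`. Which groups do you see on C8? Four different ones: a hydrogen, a hydroxymethyl group, the aldehyde carbon C1 and the alkyne carbon C6, so C8 is a stereocentre. What is called its class here: steps of two public data sets, computed anew, whose bonds form, break and change in order between the same elements and in the same pattern as this one's.

What is the reactant, then? It is a terminal alkyne and an aldehyde joined through the same carbon, C8. The alkyne end, C5, bears one hydrogen, and C6 bears none. C1 bears one hydrogen and the doubly bonded oxygen.

What has to change? Look at where C1 stands on each side of the arrow. In the reactant it is bonded to C8, and in the product it is bonded to C5, so the C8-C1 bond breaks and the new bond C1-C5 forms. The aldehyde group passes from C8 to the alkyne end, two bonds along the chain, and its hydrogen and oxygen stay with it. How do the bonds between the remaining carbons answer that? C8-C6, a single bond as drawn, rises to a double bond, and C6-C5, a triple bond as drawn, drops to a double bond. That makes one bond formed, one broken and two changed in order. At the saddle point, the reacting atoms C1, C5, C6 and C8 form a ring of four atoms.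

And what is new in the product? An allene: C6 stands between two double bonds, C5 now bears the aldehyde group and a hydrogen, and C8 bears the hydroxymethyl group and a hydrogen.

The geometries come from B3LYP-D3(BJ)/def2-SVP; the barriers, electronic energies in the gas phase, count from the minimum at the reactant end of the path. The barrier of this step: 53.7 kcal/mol at M06-2X/def2-TZVP; 55.5 kcal/mol at ωB97M-V/def2-TZVP; the move, +1.8 kcal/mol. For that change the class's median is +1.2 kcal/mol over 32 steps computed alike; eight of ten lie between -1.4 kcal/mol and +1.7 kcal/mol; this step lies over the upper end of that span. A next step of this class computed alike: its barrier at M06-2X/def2-TZVP plus the class's median, give or take 2.6 kcal/mol, is what to expect at ωB97M-V/def2-TZVP: it held in eight of ten or more of these steps. For this step the sum is 54.9 kcal/mol and the barrier at ωB97M-V/def2-TZVP 55.5 kcal/mol: 0.6 kcal/mol apart, within the allowance; the allowance is the longer of the span's two sides, so a step beyond the span's nearer end can still lie within the allowance; taken as it is, the barrier at M06-2X/def2-TZVP misses that at ωB97M-V/def2-TZVP by 1.8 kcal/mol; this step is itself among the 32 steps counted.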